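The trifluoromethyl member: `C/[C:3](C1OCCO1)=[S+:2]\[O-:8].FC(F)(F)[CH:6]=[CH2:4]>>C[C@:3]1(C2OCCO2)[S:2][O:8][C@H:6](C(F)(F)F)[CH2:4]1`. The methyl member: `C/[C:3](C1OCCO1)=[S+:2]\[O-:8].C[CH:6]=[CH2:4]>>C[C@@:3]1(C2OCCO2)[S:2][O:8][C@@H:6](C)[CH2:4]1`. The two reactions shown share their class: either one, taken from left to right as drawn, is a 1,3-dipolar cycloaddition of a sulfine (a thiocarbonyl oxide) to an alkene.

One group is swapped between the two drawings: the trifluoromethyl member carries a trifluoromethyl group on C6 of the alkene, and the methyl member carries a methyl group there. The left-hand side of each reaction holds two separate molecules. One is the sulfine, the same in both members: C3 carries a methyl group and a dioxolane ring and is double-bonded to S2, and S2 carries O8, with a positive formal charge on S2 and a negative one on O8. The other is the alkene, with C6 double-bonded to the methylene end C4. The right-hand side holds one molecule, a five-membered ring that runs C3, S2, O8, C6, C4 and back to C3, with one sulfur, one oxygen and three carbons, and with no formal charges. Two bonds are new: C3-C4 forms, joining the sulfine carbon to the methylene end, and O8-C6 forms, joining the sulfine oxygen to the carbon that bears the swapped group. C3-S2 drops to a single bond, and C4-C6 drops to a single bond. No two atoms bonded on the left are unbonded on the right. The swapped group stands directly on C6 on both sides, so it is on an atom whose bonds change: on the left C6 is an alkene carbon, on the right a ring carbon bonded to O8 and C4.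

The reaction energies compared are electronic ones, from the single level B3LYP-D3(BJ)/def2-SVP; one definition serves both members: right-hand side less left-hand side, taken between the separate, relaxed molecules of the two sides; lower means further towards the negative; at 1.0 kcal/mol or less apart, two reaction energies are too close to call; the four numbers rest on the structures optimised in the gas phase. Taken in the gas phase, the reaction energy is -46.0 kcal/mol in the trifluoromethyl member's case and -46.6 kcal/mol in the methyl member's; neither is named as the lower, since 0.6 kcal/mol is too close to call. In a conductor-like polarizable continuum model of acetonitrile the reaction energy of the trifluoromethyl member is -42.2 kcal/mol and that of the methyl member -43.5 kcal/mol; the methyl member's reaction energy is the lower of the two, by 1.3 kcal/mol. The difference, the methyl member's reaction energy less the trifluoromethyl member's, is what a formal exchange would cost or give: the methyl member's reaction forwards together with the trifluoromethyl member's backwards. The step from the gas phase to the conductor-like model of acetonitrile changes the reaction energy of the trifluoromethyl member by +3.8 kcal/mol and that of the methyl member by +3.1 kcal/mol: the difference goes from -0.6 kcal/mol to -1.3 kcal/mol, a change of 0.7 kcal/mol. From 376 reactions of this class 480 pairs were formed and counted: one reaction energy shifts by 3.4 kcal/mol and a pair's difference by 0.6 kcal/mol (median sizes); in eight pairs out of ten the difference changes by 1.1 kcal/mol at most; a lower member can be named in the gas phase in 374 pairs: in the conductor-like model of acetonitrile the same member is lower in 338, the other in none, and the call is too close in 36; the pairs counted for the class include this pair. Given a further pair from this class, the difference in the gas phase is kept as the estimate in the conductor-like model of acetonitrile, with 1.1 kcal/mol either way covering eight cases out of ten; the lower member stays the lower in 338 of 374 pairs that can be ranked; a difference changes by 0.6 kcal/mol in the median, a reaction energy on its own shifts by 3.4 kcal/mol: at least twice as much; what is measured is the change of medium, not the error of the continuum model. Held against that rule, this pair's difference changes by 0.7 kcal/mol, within the rule's 1.1 kcal/mol; no ranking can be given in the gas phase; in the conductor-like model of acetonitrile the methyl member is the lower.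

How often such an estimate holds was counted on some computed cases of the class; for further cases it may hold less often.

Oxidised sulfur needs a larger basis than def2-SVP. The gas-phase reaction energies are better taken from ωB97M-V/def2-TZVP, which on the same geometries gives -37.7 kcal/mol for the trifluoromethyl member and -39.1 kcal/mol for the methyl member.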